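`C[S@+:9]([CH2:2][CH:3]=[CH2:7])[CH-:5]C1OCCO1`

Sulfur S9 carries a formal positive charge and three carbon groups: a methyl group, the allyl chain through C2, and C5. C5 carries a formal negative charge, one hydrogen and a dioxolane ring. The allyl chain runs from C2 through C3 to the terminal methylene C7, with the double bond between C3 and C7. The step as drawn is `C[S@+:9]([CH2:2][CH:3]=[CH2:7])[CH-:5]C1OCCO1>>C[S:9][C@H:5](C1OCCO1)[CH2:7][CH:3]=[CH2:2]`.

What happens to the bonds? As drawn, from left to right, this step is a [2,3]-sigmatropic rearrangement of an allylic sulfonium or ammonium ylide. C7-C5 forms and C2-S9 breaks. C3-C2 rises to a double bond and C7-C3 drops to a single bond. In the product, S9 stays bound to C5 and keeps its methyl group.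

How easily should this go? The forecaster reasoned that the dioxolane ring would give the charge on C5 only weak inductive help. The forecaster judged the ylide to be high in energy and eager to discharge its separated charges. The forecaster concluded that the barrier should be low, since C7-C5 would build up while the weak C2-S9 would loosen in a geometrically easy, symmetry-allowed way.

How far down should it run? The forecaster reasoned that the charged ylide would lose its charge separation on becoming a neutral sulfide. A stronger carbon-carbon bond should replace a carbon-sulfur bond, and the double bond should simply relocate. The reaction energy should therefore be strongly negative.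

How high is the climb in the calculation? Energies are given in electronic energy at ωB97M-V/def2-TZVP//B3LYP-D3(BJ)/def2-SVP in the gas phase and a barrier is counted from the reactant at its lowest located minimum, unless something else is named. The calculation finds a 6.3 kcal/mol barrier at ωB97M-V/def2-TZVP//B3LYP-D3(BJ)/def2-SVP in the gas phase, in electronic energy, above the reactant at its lowest located minimum. The blind forecast of 12.0 kcal/mol for the barrier in electronic energy above the reactant at its lowest located minimum at ωB97M-V/def2-TZVP//B3LYP-D3(BJ)/def2-SVP in the gas phase was 5.7 kcal/mol too high.

Where else can the count start? The path has a minimum at its reactant end, a starting point of its own. That end offers a 6.3 kcal/mol barrier at ωB97M-V/def2-TZVP//B3LYP-D3(BJ)/def2-SVP in the gas phase, in electronic energy, above the minimum at the reactant end of the path.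

What do other levels make of this saddle point? Level after level on the same structures (the saddle point and the minima on both sides, from B3LYP-D3(BJ)/def2-SVP), the barrier in electronic energy above the reactant at its lowest located minimum in the gas phase reads 2.4 kcal/mol at B3LYP-D3(BJ)/def2-SVP, 4.9 kcal/mol at M06-2X/6-311+G(d,p), 5.6 kcal/mol at ωB97X-D/6-311+G(d,p), 5.0 kcal/mol at ωB97X-D/def2-SVP and 6.3 kcal/mol at ωB97M-V/def2-TZVP. Now the shifts, one at a time. With B3LYP-D3(BJ)/def2-SVP as the reference, M06-2X/6-311+G(d,p)//B3LYP-D3(BJ)/def2-SVP gives a barrier, counted from the reactant at its lowest located minimum, that is 2.5 kcal/mol higher, in electronic energy in the gas phase. Next, with B3LYP-D3(BJ)/def2-SVP as the reference, ωB97X-D/6-311+G(d,p)//B3LYP-D3(BJ)/def2-SVP gives a barrier, counted from the reactant at its lowest located minimum, that is 3.2 kcal/mol higher, in electronic energy in the gas phase. Then, with B3LYP-D3(BJ)/def2-SVP as the reference, ωB97X-D/def2-SVP//B3LYP-D3(BJ)/def2-SVP gives a barrier, counted from the reactant at its lowest located minimum, that is 2.6 kcal/mol higher, in electronic energy in the gas phase.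

Where does the step lead? The path ends with a reaction energy of -50.6 kcal/mol at ωB97M-V/def2-TZVP//B3LYP-D3(BJ)/def2-SVP in the gas phase, in electronic energy, between the minima at the two ends of the path. The calculation also has a reaction energy of -51.6 kcal/mol at ωB97M-V/def2-TZVP//B3LYP-D3(BJ)/def2-SVP in the gas phase, in electronic energy, between the reactant and the product, each at its lowest located minimum. The geometry's own level yields a reaction energy of -51.6 kcal/mol at B3LYP-D3(BJ)/def2-SVP in the gas phase, in electronic energy, between the minima at the two ends of the path. The blind forecast of -40.0 kcal/mol for the reaction energy in electronic energy between the reactant and the product, each at its lowest located minimum at ωB97M-V/def2-TZVP//B3LYP-D3(BJ)/def2-SVP in the gas phase was 11.6 kcal/mol too high.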